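What can be said about this barrier before anything is computed for this molecule? Start with the drawings and see how much they give.

The reactant is `N[C:7]1=[C:4](O)C[CH:8]=[N:6]O1`. It is a six-membered ring holding one oxygen and one nitrogen next to each other. C7 carries the amino group and is double-bonded to C4, which carries the hydroxyl group. A methylene carbon links C4 to C8, and C8 is double-bonded to N6, which is bonded to the ring oxygen, which closes back to C7. The product is `N[C@:7]12O[N:6]1[C@H:8]1C[C@:4]12O`. Reading the two against each other: C4-C8 forms, and C7-N6 forms. C7-C4 drops to a single bond, and C8-N6 drops to a single bond. So two double bonds inside one ring are traded for two single bonds across it, and the reacting atoms C4, C8, N6 and C7 form a ring of four atoms at the transition state. In the product, C4, C8 and the methylene carbon make a three-membered ring, and C7, N6 and the oxygen make another.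

How high is the climb for this case? Convention for my notes: unless something else is named, an energy here is an electronic energy at ωB97M-V/def2-TZVP on geometries from B3LYP-D3(BJ)/def2-SVP in the gas phase, and a barrier is counted from the minimum at the reactant end of the path. For this molecule the saddle point search ends with a barrier of 68.2 kcal/mol in electronic energy above the minimum at the reactant end of the path at ωB97M-V/def2-TZVP//B3LYP-D3(BJ)/def2-SVP in the gas phase. The other end of the path comes with a reaction energy of 54.1 kcal/mol in electronic energy between the minima at the two ends of the path at ωB97M-V/def2-TZVP//B3LYP-D3(BJ)/def2-SVP in the gas phase. On where the saddle point lies along the path, the transition state is late.

Now back to the opening question: what was there to lean on without touching this molecule? What do the members share?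

The members of the class share this much: C4-C8 and C7-N6 form, and C7-C4 and C8-N6 change their bond order, from one reactant molecule, in the RGD1 data set, computed anew at B3LYP-D3(BJ)/def2-SVP. Nothing else is shared by rule. The numbers of the class are counted over the 37 reactions of this class from the RGD1 data set that we have computed anew, each with a path of our own that joins its two ends.

The anchor is a median barrier of the class of 75.4 kcal/mol in electronic energy above the minimum at the reactant end of the path. Toward the upper end of the spread stands a 90th-percentile barrier of the class of 99.3 kcal/mol. For the energy change, the card has a median reaction energy of the class of 43.3 kcal/mol in electronic energy.

How close does that get for this reaction? Here the class card's estimate of 75.4 kcal/mol for the barrier in electronic energy above the minimum at the reactant end of the path at ωB97M-V/def2-TZVP//B3LYP-D3(BJ)/def2-SVP in the gas phase, made without this reaction, came out 7.2 kcal/mol too high. How good is the card in its own test? That test yields a mean absolute error of 14.7 kcal/mol for the card's own estimate of the barrier in electronic energy (the median of the other members), each member left out in turn. Counted another way, for 11% of the members the left-out estimate lies within two kcal/mol of the calculated barrier.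

Lengths next, same game. Note for later: by bond order is meant the Wiberg bond order in the IAO basis, at B3LYP-D3(BJ)/def2-SVP. The spread over the transition states includes a 10th-percentile C4-C8 length of 1.50 Å at the transition states of the class and a 90th-percentile C7-N6 length of 2.20 Å. The optimised saddle point of this reaction has 1.49 Å for C4-C8 and 1.93 Å for C7-N6 at the transition state. For the carbon-carbon bond, the class card's estimate of 1.68 Å for C4-C8 at the transition state, made without this reaction, came out 0.19 Å too long. For the carbon-nitrogen bond, the class card's estimate of 2.07 Å for C7-N6 at the transition state, made without this reaction, came out 0.14 Å too long. Which of the two new bonds has come further at the saddle point? In the calculation, C4-C8 is further along than C7-N6 at the transition state.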